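`C[C:6](=O)[CH:8](C)C.O[OH:2]`

The labels C8, C6 and O2 in `C[C:6](=O)[CH:8](C)C.O[OH:2]>>C[CH2:8]C.C[C:6](=O)[O:2]O`, together with the hydrogen that starts on O2, here called H2, mark the bonds that have to be made and broken. A carbon-hydrogen bond forms, a carbon-oxygen bond forms, a carbon-carbon bond breaks and a hydrogen-oxygen bond breaks: this pattern the step shares with the other members of its class, steps that start from two molecules, all from a public data set, all recomputed at one level. Membership goes by the changing bonds and by which of them share an atom, not by what else the molecules bear; the largest member has 10 non-hydrogen atoms.

One molecule is isopropyl methyl ketone. Its carbonyl carbon C6 bears a methyl group and a doubly bonded oxygen, and its third bond runs to C8, the central carbon of the isopropyl group. C8 carries two methyl groups and one hydrogen of its own. The other molecule is hydrogen peroxide, two oxygen atoms joined by a single bond, each with one hydrogen. O2 is the oxygen that holds H2, and its neighbour is a hydroxyl oxygen. Four bonds change: C8-C6 breaks, O2-H2 breaks, C8-H2 forms and C6-O2 forms. At the saddle point the reacting atoms C6, C8, H2 and O2 form a ring of four atoms. The new bond C8-H2 makes propane, with two methyl groups and two hydrogens on C8. The new bond C6-O2 makes peracetic acid, in which the acetyl carbon C6 now bears O2, and O2 is bonded to the hydroxyl oxygen.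

The two barriers told here count from the separated molecules; in this class two molecules meet at the saddle point; all at B3LYP-D3(BJ)/def2-SVP in the gas phase, the geometries and harmonic frequencies too. Zero-point energy is what a molecule's vibrations keep at absolute zero; a barrier takes in its change from starting point to saddle point. This step's barrier goes from 54.4 kcal/mol in electronic energy to 52.4 kcal/mol with zero-point energy: by -2.0 kcal/mol. Four in five of 66 counted steps of the class show a correction from -4.1 kcal/mol to -1.3 kcal/mol, median -3.2 kcal/mol; this step's correction lies inside that range. A margin of 1.9 kcal/mol around the electronic barrier less 3.2 kcal/mol took in at least four in five of these steps: keep it for a further step. Tried on this step: 54.4 kcal/mol with 3.2 kcal/mol taken off comes to 51.2 kcal/mol; the calculation gives 52.4 kcal/mol: 1.2 kcal/mol off, inside the margin. This step's electronic barrier is better taken from ωB97M-V/def2-TZVP, which on the same geometries gives 63.6 kcal/mol.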